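`FC(F)(F)/[CH:3]=[CH:4]/[CH:9]=[CH2:5].Fc1cccc(C[CH:6]=[O:7])c1`

Question: which quantity changes along with the barrier when the group on C3 of the diene is varied in this cycloaddition with an aldehyde?

Answer: every diene carries one group on its terminal carbon C3 and a methylene end at C5, while the aldehyde `[O:7]=[CH:6]Cc1cccc(F)c1` has O7 on the carbonyl carbon C6, which also bears a benzyl group with a ring fluorine. The trifluoromethyl member reacts as `FC(F)(F)/[CH:3]=[CH:4]/[CH:9]=[CH2:5].Fc1cccc(C[CH:6]=[O:7])c1>>Fc1cccc(C[C@@H:6]2[CH2:5][CH:9]=[CH:4][C@@H:3](C(F)(F)F)[O:7]2)c1`. Two bonds form, C5-C6 and C3-O7, and the reacting atoms make a ring of six atoms at the transition state. In the drawn product, C9-C4 rises to a double bond, while C5-C9, C4-C3 and C6-O7 each drop to a single bond.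

The members differ only in the atom attached to C3, the carbon that takes up the new bond to O7. In the trifluoromethyl member that atom is a carbon bearing three fluorines. The bromo diene `[CH2:5]=[CH:9]/[CH:4]=[CH:3]/Br`, the chloro diene `[CH2:5]=[CH:9]/[CH:4]=[CH:3]/Cl` and the fluoro diene `[CH2:5]=[CH:9]/[CH:4]=[CH:3]/F` have a halogen directly on C3. The nitro diene `C=C/C=C/[N+](=O)[O-]` has a nitrogen with a formal positive charge there.

The forecaster reasoned that the aldehyde would draw electrons from the diene, so that anything feeding the diene should ease the reaction. It reasoned that a halogen would donate a lone pair and build density at C5. It also thought that the heavier halogens would help the forming bond from oxygen to C3. The forecaster expected that bromo would give the lowest barrier, then chloro, then fluoro, since its inductive pull should outweigh its donation. The trifluoromethyl and nitro groups should only pull density out of the diene. The forecaster judged that nitro would be the stronger withdrawer and should give the highest barrier, with trifluoromethyl just below it.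

The setting, unless another is named: electronic energy, ωB97M-V/def2-TZVP//B3LYP-D3(BJ)/def2-SVP, the gas phase, with a barrier measured from the separated molecules. As to the barriers themselves, the blind forecast that the barriers would rise in the order the bromo member, the chloro member, the fluoro member, the trifluoromethyl member and the nitro member does not hold: in rising order of the barrier in electronic energy above the separated molecules at ωB97M-V/def2-TZVP//B3LYP-D3(BJ)/def2-SVP in the gas phase: the fluoro member, 21.0 kcal/mol; the chloro member, 23.1 kcal/mol, and the bromo member, 23.5 kcal/mol, about the same; the trifluoromethyl member, 25.7 kcal/mol, and the nitro member, 26.3 kcal/mol, about the same. The spread comes out as a range of 5.3 kcal/mol between the lowest and the highest value of the barrier in electronic energy above the separated molecules at ωB97M-V/def2-TZVP//B3LYP-D3(BJ)/def2-SVP in the gas phase in the series.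

Now the reaction energies. The ring closure of the trifluoromethyl diene carries a reaction energy for the trifluoromethyl member of -29.1 kcal/mol in electronic energy between the separate, relaxed molecules of the two sides at ωB97M-V/def2-TZVP//B3LYP-D3(BJ)/def2-SVP in the gas phase. The bromo diene stands at a reaction energy for the bromo member of -34.4 kcal/mol in electronic energy between the separate, relaxed molecules of the two sides at ωB97M-V/def2-TZVP//B3LYP-D3(BJ)/def2-SVP in the gas phase. The chloro diene gives a reaction energy for the chloro member of -33.5 kcal/mol in electronic energy between the separate, relaxed molecules of the two sides at ωB97M-V/def2-TZVP//B3LYP-D3(BJ)/def2-SVP in the gas phase. For the fluoro diene the calculation has a reaction energy for the fluoro member of -37.7 kcal/mol in electronic energy between the separate, relaxed molecules of the two sides at ωB97M-V/def2-TZVP//B3LYP-D3(BJ)/def2-SVP in the gas phase. The nitro diene comes to a reaction energy for the nitro member of -32.7 kcal/mol in electronic energy between the separate, relaxed molecules of the two sides at ωB97M-V/def2-TZVP//B3LYP-D3(BJ)/def2-SVP in the gas phase.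

Does the reaction energy go along with the barrier here?

Among the five members, in every pair that differs in both, the lower barrier in electronic energy above the separated molecules at ωB97M-V/def2-TZVP//B3LYP-D3(BJ)/def2-SVP in the gas phase goes with the lower reaction energy between the separate, relaxed molecules of the two sides; in one further pair the barrier differs though the reaction energy does not.

The next quantity is the distance at the transition state, on the bond that closes at the substituted carbon. In rising order of the length of C3-O7 at the transition state: the nitro member, 1.99 Å, and the trifluoromethyl member, 2.01 Å, about the same; the fluoro member, 2.05 Å, and the bromo member, 2.07 Å, and the chloro member, 2.07 Å, about the same.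

Does that distance go along with the barrier?

Among the five members, in every pair that differs in both, the lower barrier in electronic energy above the separated molecules at ωB97M-V/def2-TZVP//B3LYP-D3(BJ)/def2-SVP in the gas phase goes with the longer C3-O7 distance at the transition state; in two further pairs the barrier differs though that distance does not.

Then comes the other forming bond. The optimised structures have a C5-C6 distance of 2.05 Å at the transition state of the trifluoromethyl member, a C5-C6 distance of 2.00 Å at the transition state of the bromo member and a C5-C6 distance of 2.01 Å at the transition state of the chloro member. The remaining two have a C5-C6 distance of 2.06 Å at the transition state of the fluoro member and a C5-C6 distance of 2.02 Å at the transition state of the nitro member.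

How far have the forming bonds come? Bond orders are Wiberg bond orders in the IAO basis, at B3LYP-D3(BJ)/def2-SVP. The transition state of the trifluoromethyl member is central, and the two forming bonds have made 42% of their change in bond order on average at the transition state of the trifluoromethyl member. The transition state of the bromo member is central, and the two forming bonds have made 40% of their change in bond order on average at the transition state of the bromo member. Within that structure, at the transition state of the bromo member, C5-C6 is further along than C3-O7. The transition state of the chloro member is central, and the two forming bonds have made 40% of their change in bond order on average at the transition state of the chloro member. In the same way, C5-C6 is further along than C3-O7 at the transition state of the chloro member. The transition state of the fluoro member is early, and the two forming bonds have made 38% of their change in bond order on average at the transition state of the fluoro member. Here, at the transition state of the fluoro member, C3-O7 is less advanced than C5-C6. The transition state of the nitro member is central, and the two forming bonds have made 42% of their change in bond order on average at the transition state of the nitro member.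

How evenly do the two forming bonds change? The halogen members have a synchronicity of 0.75 at the transition state of the bromo member, a synchronicity of 0.76 at the transition state of the chloro member and a synchronicity of 0.79 at the transition state of the fluoro member. The two remaining structures have a synchronicity of 0.83 at the transition state of the nitro member and a synchronicity of 0.88 at the transition state of the trifluoromethyl member.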